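The drawing is `c12[nH]cnc1c(N1CCC[C@H:3]1COc1ccc(F)cc1)ncn2.c1cccc2c1C([N:8]([O:1])C2=O)=O>>n1cnc(N2CCC[C:3]2COc2ccc(cc2)F)c2c1[nH]cn2.[N:8]1([OH:1])C(=O)c2ccccc2C1=O`. On the left, the substrate has a five-membered nitrogen ring with a purine on the ring nitrogen and a fluorophenoxymethyl arm on the neighbouring ring carbon. That carbon, C3, carries H3. The phthalimide oxyl has O1 on N8. On the right, C3 has lost H3 and O1 carries it, so H3-O1 forms and C3-H3 breaks. As drawn, the step is a hydrogen atom transfer to the phthalimide N-oxyl radical.

The forecaster saw the structures, the changing bonds, the method and what was asked, and no number. The forecaster judged the new oxygen-hydrogen bond to be only moderately strong and the carbon-hydrogen bond next to the ring nitrogen to be rather weak. The forecaster expected a step close to thermoneutral and perhaps slightly uphill because the purine ring would share the nitrogen lone pair and leave less to give the developing radical. That sharing should also weaken the favourable polar match with the electrophilic oxyl. The forecaster expected some charge transfer toward the imide at the transition state. C3 should flatten as H3 leaves. The forecaster reasoned that loss of zero-point energy in the stretching mode would trim the barrier slightly and that tighter low-frequency modes would add slightly to it. For the transition state, the hydrogen should sit close to the middle between the two heavy atoms. The forecaster reasoned that an oxygen-hydrogen bond would be intrinsically shorter than a carbon-hydrogen bond and that a slightly uphill step would push the same way, so C3-H3 should be somewhat longer than H3-O1.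

For the energies that come next, the scale is gas-phase free energy (low modes after Grimme, at 298 K and 1 atm), from the complex of both partners. The energies and coordinates are those of OrbMol v2 (a neural network potential). The potential was fitted to ωB97M-V/def2-TZVPD. A small network taught on like steps at the potential's target DFT level adjusted the electronic energies and left the geometries unchanged.

The hydrogen transfer faces a 17.9 kcal/mol barrier. The blind forecast of 13.0 kcal/mol for the barrier turned out 4.9 kcal/mol too low. The balance between the two sides of the step is an energy change of 10.1 kcal/mol, from the first minimum to the last, where the products remain together as one complex. At this level, and from complex to complex, that is further uphill than the nearly thermoneutral step the forecaster expected. One arrangement and conformer of the partners was followed, and a lower one is not ruled out.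

Now the geometry, beginning with the oxygen and its nitrogen neighbour. The computation yields N8-O1 measuring 1.25 Å at the path's reactant end, then N8-O1 at 1.33 Å in the transition structure, and N8-O1 at 1.36 Å at the product end of the path.

On the carbon side, the structures show C3-H3 of length 1.09 Å in the path's first minimum and C3-H3 at 1.32 Å at the saddle. The forecast of 1.30 Å for C3-H3 lay 0.02 Å too short.

The oxygen side of the transferring hydrogen has H3-O1 of length 0.98 Å at the product end and H3-O1 at 1.24 Å in the transition state. The forecast of 1.22 Å for H3-O1 proved 0.02 Å too short. The thermal terms were taken from the uncorrected potential.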